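`C[N+:3]([C-:9](c1ccncc1)[CH:8]=[CH2:7])=[CH2:6]>>C[N:3]1[C:9](c2ccncc2)=[CH:8][CH2:7][CH2:6]1`

`C[Si](C)(C)[C-:9]([CH:8]=[CH2:7])[N+:3](C)=[CH2:6]>>C[Si](C)(C)[C:9]1=[CH:8][CH2:7][CH2:6][N:3]1C`

The two reactions drawn here belong to one class: read from left to right, each is a 1,5-electrocyclisation of a C-vinyl azomethine ylide.

The 4-pyridyl member and the trimethylsilyl member share the same five-atom chain, C6, N3, C9, C8, C7, and the same methyl group on N3. In each reactant, N3 carries a formal positive charge and a double bond to the methylene end C6. C9 carries a formal negative charge and is singly bonded to N3 and to C8, and C8 is double-bonded to the terminal carbon C7. In both reactions the two ends of the chain join: C6-C7 forms, and no bond breaks outright. N3-C6 drops to a single bond, C8-C7 drops to a single bond, and C9-C8 rises to a double bond. The one group that is changed stands on C9, the middle atom of the chain, two bonds from C6 and two bonds from C7. In the 4-pyridyl member it is a pyridine ring, attached through the ring carbon opposite its nitrogen. In the trimethylsilyl member it is a silicon atom bearing three methyl groups, attached to C9 through silicon. Each product is a neutral five-membered ring of four carbons and one nitrogen, with a methyl group on that nitrogen.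

The numbers compared are electronic energies in the gas phase; a gap is called only where it is larger than 1.0 kcal/mol; one set of geometries, from B3LYP-D3(BJ)/def2-SVP, serves both levels; the two barriers have the same kind of zero: the reactant at its lowest located minimum. For the 4-pyridyl member the barrier at B3LYP-D3(BJ)/def2-SVP is 10.8 kcal/mol, for the trimethylsilyl member it is 9.2 kcal/mol, a gap of 1.6 kcal/mol with the trimethylsilyl member as the lower. At B3LYP-D3(BJ)/def2-TZVP one finds a barrier of 11.2 kcal/mol for the 4-pyridyl member and of 9.6 kcal/mol for the trimethylsilyl member: the trimethylsilyl member has the lower barrier, by 1.6 kcal/mol. Set against B3LYP-D3(BJ)/def2-SVP, B3LYP-D3(BJ)/def2-TZVP moves the 4-pyridyl member's barrier by +0.4 kcal/mol and the trimethylsilyl member's by +0.4 kcal/mol; the gap, the trimethylsilyl member's barrier less the 4-pyridyl member's, stays at -1.6 kcal/mol: unchanged to the tenth. Over 123 counted pairs, made of 79 reactions of this class, the sizes of the moves have these medians: 0.7 kcal/mol for a barrier, 0.2 kcal/mol for a gap; for eight of ten gaps the move is 0.4 kcal/mol or less; where the gap is called at B3LYP-D3(BJ)/def2-SVP, in 61 pairs, the order holds at B3LYP-D3(BJ)/def2-TZVP in 55, turns in none and is too close to call in 6; the count takes in this pair too. With a further pair of the class in view, the gap at B3LYP-D3(BJ)/def2-SVP stands for the gap at B3LYP-D3(BJ)/def2-TZVP, give or take 0.4 kcal/mol in eight cases of ten; a single barrier is another matter: its median move, 0.7 kcal/mol, is at least twice the gap's, 0.2 kcal/mol; none of these numbers says how accurate either level is. With 0.0 kcal/mol, the move of this pair's gap lies within the allowance of 0.4 kcal/mol; the order of the two holds, with the trimethylsilyl member the lower at B3LYP-D3(BJ)/def2-SVP as at B3LYP-D3(BJ)/def2-TZVP.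

How often such an estimate holds was counted on some computed cases of the class; for further cases it may hold less often.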